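`[CH:8]#[N+:3][NH-:7].C[C:2]#[C:4]Cc1ccccc1`

Five atoms make up the ring in which the bonds change: C8, N3, N7, C4 and C2. The benzyl member draws them like this: `[CH:8]#[N+:3][NH-:7].C[C:2]#[C:4]Cc1ccccc1>>C[c:2]1[cH:8][n:3][nH:7][c:4]1Cc1ccccc1`. The 4-acetylphenyl member draws them like this: `[CH:8]#[N+:3][NH-:7].CC(=O)c1ccc([C:4]#[C:2]C)cc1>>CC(=O)c1ccc(-[c:4]2[nH:7][n:3][cH:8][c:2]2C)cc1`. The partner `[CH:8]#[N+:3][NH-:7]` is identical in both reactions, and C2 carries a methyl group in both. Two bonds form, C8-C2 and N7-C4, and a five-membered ring closes.

One group differs, and it sits on C4, an atom that gains a bond. In one member this group is a benzyl group, joined to C4 through a methylene carbon. In the other it is a 4-acetylphenyl group, joined to C4 directly through a ring carbon, with the acetyl group on the ring position opposite that carbon.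

What has to be known before anything can be said about this exchange? Does it alter the barrier at all, and by how much? Does it reach the new bond at C4, and does it reach C8-C2 at the other end of the triple bond? Do the two new bonds keep in balance with each other?

The barrier comes before the rest, and its terms have to be fixed. Unless the sentence names something else, read every energy as electronic energy at ωB97M-V/def2-TZVP on geometries from B3LYP-D3(BJ)/def2-SVP in the gas phase and every barrier as measured from the complex of the two partners. With those terms in place, the calculation answers the question of size: from the benzyl member to the 4-acetylphenyl member the barrier in electronic energy above the complex of the two partners at ωB97M-V/def2-TZVP//B3LYP-D3(BJ)/def2-SVP in the gas phase goes down by 1.6 kcal/mol, from 16.5 kcal/mol to 14.9 kcal/mol.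

A barrier is a single number, and it names no bond. The bonds at each transition state have to be looked at next. Bond orders are Wiberg bond orders in the IAO basis, at B3LYP-D3(BJ)/def2-SVP.

The group stands on C4. The bond to ask about next is N7-C4, then C8-C2. How far has each come in the benzyl member? At the transition state of the benzyl member, C8-C2 and N7-C4 are about equally far along. What happens to these shares of bond change on passing to the other group? In the calculation, the two members are about the same in the mean share of their change in bond order that the two forming bonds have made, the share of its change in bond order that C8-C2 has made and the share of its change in bond order that N7-C4 has made, all at the transition state.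

Where on the path do these transition states stand, nearer the complex or nearer the product? The transition state is early in both members.

How evenly do the two new bonds change in each member? The synchronicity is the measure to consult. The synchronicity at the transition state of the benzyl member, 0.91, is larger than that at the transition state of the 4-acetylphenyl member, 0.83.

Each path runs on to a ring with both new bonds in place. Where does each step end? The reaction energy in electronic energy between the minima at the two ends of the path at ωB97M-V/def2-TZVP//B3LYP-D3(BJ)/def2-SVP in the gas phase for the benzyl member, -102.7 kcal/mol, and that for the 4-acetylphenyl member, -103.6 kcal/mol, are about the same.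

How far does the effect on the barrier hang on the method behind the energy? The benzyl member has a barrier for the benzyl member of 15.1 kcal/mol in electronic energy above the complex of the two partners at B3LYP-D3(BJ)/def2-SVP in the gas phase. The 4-acetylphenyl member has a barrier for the 4-acetylphenyl member of 13.7 kcal/mol in electronic energy above the complex of the two partners at B3LYP-D3(BJ)/def2-SVP in the gas phase.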